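Consider one case in which a forecast preceded the calculation. The forecaster had the drawn structures, the bonds that change, the level, the medium and the question put to it, and it had no number from the calculation. The reaction before it is `CCC[C:9]#[N+:5][S-:6].c1csc([CH:2]=[CH2:8])n1>>CCC[C:9]1=[N:5][S:6][C@@H:2](c2nccs2)[CH2:8]1`.

The step drawn here, read from left to right, is a 1,3-dipolar cycloaddition of a nitrile sulfide to an alkene. Partner A is `CCC[C:9]#[N+:5][S-:6]`, which bears N5, S6 and C9, and partner B is `[CH2:8]=[CH:2]c1nccs1`, which bears C2 and C8. Two bonds form, C9-C8 and S6-C2. As drawn, C9-N5 goes from a triple to a double bond, and C8-C2 drops to a single bond. The drawn product holds a new five-membered ring.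

What would a reader of these structures alone conclude? The forecaster reasoned that partner A should be a reactive and short-lived dipole, so that the electronic barrier should be low. It reasoned that bringing two molecules together would cost translational and rotational entropy, and that the free energy of activation would rise beyond the electronic barrier. The forecaster judged that the step would be strongly exothermic, and that the transition state should come early with long forming bonds. The forecaster reasoned that C9 and C8 would carry the larger orbital coefficients, and that these two atoms should pair up at the shorter distance. It expected S6-C2 to stay longer than C9-C8 at the saddle point, since sulfur bonds should be intrinsically long and sulfur could engage at large distance.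

Now to the calculation, starting with the shape of the path: the path runs in one stage. Energy enters at this point: what follows is free energy (low modes after Grimme, 1 M) at ωB97M-V/def2-TZVP on geometries from B3LYP-D3(BJ)/def2-SVP in the gas phase wherever nothing else is named, with each barrier counted from the separated molecules. The frontier orbitals come next. Partner A has the HOMO of partner A at -5.7 eV at B3LYP-D3(BJ)/def2-SVP and the LUMO of partner A at -0.2 eV at B3LYP-D3(BJ)/def2-SVP. Partner B has the HOMO of partner B at -6.4 eV at B3LYP-D3(BJ)/def2-SVP and the LUMO of partner B at -1.7 eV at B3LYP-D3(BJ)/def2-SVP. The gap from the HOMO of partner B to the LUMO of partner A at B3LYP-D3(BJ)/def2-SVP, 6.2 eV, is larger than the gap from the HOMO of partner A to the LUMO of partner B at B3LYP-D3(BJ)/def2-SVP, 4.0 eV. For the whole step, the calculation gives a -32.9 kcal/mol reaction energy in free energy (low modes after Grimme, 1 M) between the separate, relaxed molecules of the two sides at ωB97M-V/def2-TZVP//B3LYP-D3(BJ)/def2-SVP in the gas phase.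

How high is the barrier? Keeping the structures of the saddle point and of the minima on both sides as B3LYP-D3(BJ)/def2-SVP gave them, the barrier in free energy (low modes after Grimme, 1 M) above the separated molecules in the gas phase is 14.1 kcal/mol at B3LYP-D3(BJ)/def2-SVP, 24.9 kcal/mol at B3LYP/6-31G(d), 21.9 kcal/mol at M06-2X/def2-TZVP, 22.1 kcal/mol at ωB97X-D/def2-TZVP and 20.5 kcal/mol at ωB97M-V/def2-TZVP. The blind forecast of 24.0 kcal/mol for the barrier in free energy (low modes after Grimme, 1 M) above the separated molecules at ωB97M-V/def2-TZVP//B3LYP-D3(BJ)/def2-SVP in the gas phase came out 3.5 kcal/mol too high.

A continuum medium is a further question. Going from the gas phase to the SMD (solvation model based on density) continuum model of acetonitrile at B3LYP-D3(BJ)/def2-SVP, in electronic energy, raises the barrier, counted from the separated molecules, by 2.8 kcal/mol. Likewise, going from the gas phase to the SMD (solvation model based on density) continuum model of toluene at B3LYP-D3(BJ)/def2-SVP, in electronic energy, raises the barrier, counted from the separated molecules, by 2.5 kcal/mol.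

The optimised saddle point comes next, with C9-C8 at 2.19 Å at the transition state. The forecast of 2.20 Å for C9-C8 came out 0.01 Å too long, which counts as a hit. At the sulfur end, the same structure has S6-C2 at 2.88 Å. The forecast of 2.60 Å for S6-C2 came out 0.28 Å too short. The ring closes with C9-C8 at 1.52 Å at the product end of the path and S6-C2 at 1.88 Å.

Lengths are one measure and bond orders another: the bond orders are of Wiberg's kind, in the IAO basis and the charges are IAO charges, at B3LYP-D3(BJ)/def2-SVP. The saddle point carries a bond order of 0.30 for C9-C8 at the transition state and a bond order of 0.20 for S6-C2. On the other side of the ledger stand a bond order of 2.18 for C9-N5 and a bond order of 1.59 for C8-C2. Between the partners, partner A has given up 0.05 e of charge at the transition state, and partner B has taken up 0.05 e of charge at the transition state. S6 carries -0.13 e on S6 at the reactant end of the path, and then 0.01 e on S6 at the transition state.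

How far have the forming bonds come? C9-C8 has made 31% of its change in bond order, and S6-C2 has made 21% of its change in bond order. On average the two forming bonds stand at 26% of their change in bond order. The blind forecast that the transition state would be early holds: the saddle point is early.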